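The bonds that have to be made and broken carry their atom labels in the reaction as drawn: `COC[c:8]1[n:5][n:2](C)[c:1](=O)[o:3]1>>COC[C:8]#[N+:5][N-:2]C.O=[C:1]=[O:3]`. As drawn, from left to right, this step is a loss of carbon dioxide from a 1,3,4-oxadiazol-2(3H)-one to a nitrile imine. Two bonds have to break, C8-O3 and N2-C1, and no bond forms between atoms that were previously unconnected. The reactant is a neutral five-membered ring of C1, O3, C8, N5 and N2. C1 is a carbonyl carbon: it bears an exocyclic oxygen, which has no label, and it is bonded in the ring to O3 and N2. C8 stands between O3 and N5 and bears the methoxymethyl group through its methylene end. That group holds a further oxygen, an ether oxygen between the methylene and the methyl, which is unlabelled and takes no part in the bond changes. N2 bears a methyl group and is bonded to N5, while N5 bears no substituent. None of the five ring atoms carries a hydrogen. Breaking C8-O3 and N2-C1 divides the ring into two fragments: C8, N5 and N2 on one side, C1 and O3 on the other. In carbon dioxide, C1-O3 has risen to a double bond, and C1 bears a second double bond to the former carbonyl oxygen. In the open-chain product, C8-N5 is drawn as a triple bond, with the methoxymethyl group on C8. N5 is still joined to N2 and bears a formal positive charge, and N2 bears its methyl group and a formal negative charge. Neither product contains a ring. The geometries come from B3LYP-D3(BJ)/def2-SVP; the barriers, electronic energies in the gas phase, count from the reactant at its lowest located minimum. At B3LYP-D3(BJ)/def2-SVP this step's barrier is 52.5 kcal/mol, at ωB97M-V/def2-TZVP 59.1 kcal/mol: a move by +6.6 kcal/mol. The class's own record, 82 steps computed alike: a median move of +5.6 kcal/mol, eight of ten from +5.0 kcal/mol to +6.7 kcal/mol: this step lies inside that span. The barrier at B3LYP-D3(BJ)/def2-SVP with the class's median added came within 1.1 kcal/mol of the barrier at ωB97M-V/def2-TZVP in eight of ten or more of these steps: allow for as much on a next step of the class. This step's own sum, 58.1 kcal/mol, misses its barrier at ωB97M-V/def2-TZVP by 1.0 kcal/mol: within the allowance; without the median added the miss is 6.6 kcal/mol; this step is itself among the 82 steps counted.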